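`C/[CH:5]=[CH:2]/[CH2:9][O:3]/[CH:8]=[CH:1]\c1cccc(Cl)c1`

The forecaster pictured six atoms in one chain, running C5, C2, C9, O3, C8 and C1. That chain lies in the left-hand molecule of this drawing: `C/[CH:5]=[CH:2]/[CH2:9][O:3]/[CH:8]=[CH:1]\c1cccc(Cl)c1>>C[C@H:5]([CH:2]=[CH2:9])[C@@H:1](c1cccc(Cl)c1)[CH:8]=[O:3]`. As drawn, from left to right, this step is a Claisen-type [3,3]-sigmatropic rearrangement of an allyl vinyl or allyl aryl ether, sulfide or amine.

On the left, C5 bears a methyl group and is double-bonded to C2. C2 is joined to C9, a methylene group, and C9 is joined to O3. O3 is joined to C8, which is double-bonded to C1, and C1 bears a benzene ring with chlorine at the meta position. On the right, the two ends of the chain are linked: C1-C5 forms and O3-C9 breaks. C8-O3 rises to a double bond, and an aldehyde stands at C8. C9-C2 rises to a double bond, which leaves a vinyl group on C5. C1-C8 and C2-C5 each drop to a single bond.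

The forecaster reasoned that the ring on C1 would be conjugated with the carbon taking part in the new bond. The forecaster expected that conjugation to lower the barrier relative to the parent ether. It judged the meta chlorine to raise the barrier only marginally. The forecaster argued that the methyl on C5 would mildly help the allyl part at the carbon where the new bond forms. The forecaster concluded with a single figure for the barrier. The forecaster expected both changing bonds to be stretched at the transition state, with the aryl group favouring charge separation. It assumed a long new bond and a breaking bond stretched well beyond a normal single bond. The forecaster reasoned that both bonds would be changed to a similar degree, and it concluded that the transition state would be central.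

The saddle point carries a single imaginary frequency of 323i cm-1, and the path has a single stage. How high is the climb to it? Energies are given in electronic energy at B3LYP-D3(BJ)/def2-SVP in the gas phase and a barrier is counted from the minimum at the reactant end of the path, unless something else is named. A continuum solvent is a further check on the height. Going from the gas phase to the SMD (solvation model based on density) continuum model of toluene at B3LYP-D3(BJ)/def2-SVP, in electronic energy, moves the barrier, counted from the reactant at its lowest located minimum, by 0.5 kcal/mol: the two values count as about the same. Going from the gas phase to the SMD (solvation model based on density) continuum model of acetonitrile at B3LYP-D3(BJ)/def2-SVP, in electronic energy, moves the barrier, counted from the reactant at its lowest located minimum, by 0.1 kcal/mol: the two values count as about the same. Three other energy readings come next. One stands at a 31.4 kcal/mol barrier above the minimum at the reactant end of the path, in electronic energy at M06-2X/def2-TZVP//B3LYP-D3(BJ)/def2-SVP in the gas phase. Another is a 28.6 kcal/mol barrier above the minimum at the reactant end of the path, in electronic energy at ωB97X-D/6-311+G(d,p)//B3LYP-D3(BJ)/def2-SVP in the gas phase. A third is a 22.0 kcal/mol barrier above the minimum at the reactant end of the path, in electronic energy at B3LYP-D3(BJ)/6-31G(d)//B3LYP-D3(BJ)/def2-SVP in the gas phase. The reference figure is a 23.5 kcal/mol barrier above the minimum at the reactant end of the path, in electronic energy at B3LYP-D3(BJ)/def2-SVP in the gas phase, and the blind forecast of 27.0 kcal/mol for the barrier in electronic energy above the minimum at the reactant end of the path at B3LYP-D3(BJ)/def2-SVP in the gas phase proved 3.5 kcal/mol too high. For the whole step the calculation gives a reaction energy of -8.9 kcal/mol between the minima at the two ends of the path, in electronic energy at B3LYP-D3(BJ)/def2-SVP in the gas phase.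

Now the geometry. The reacting atoms form a ring of six atoms in a chair. The finished product has a C1-C5 distance of 1.57 Å at the product end of the path. The optimised saddle point has a C1-C5 distance of 2.52 Å at the transition state, and the forecast of 2.22 Å for C1-C5 proved 0.30 Å too short. The ether starts out with an O3-C9 distance of 1.43 Å at the reactant end of the path. The saddle point holds an O3-C9 distance of 2.07 Å at the transition state. The forecast of 2.00 Å for O3-C9 proved 0.07 Å too short, which counts as a hit.

Distances are one measure, and bond orders are another. Bond orders are Wiberg bond orders in the IAO basis and charges are IAO charges. The saddle point shows a C1-C5 bond order of 0.24 at the transition state and an O3-C9 bond order of 0.32. The neighbouring bonds in the ring show a C8-O3 bond order of 1.46 and a C1-C8 bond order of 1.41. On the allyl side stand a C9-C2 bond order of 1.46 and a C2-C5 bond order of 1.48. C1-C5 has covered 25% of the way to its product bond order, and O3-C9 has covered 65% of the way to its product bond order. That gap is wider than the forecaster expected when it guessed that both bonds would be changed to a similar degree. On average the two forming and breaking bonds stand at 45% of their change in bond order. At the transition state, C1-C5 is less advanced than O3-C9, and along the path C1-C5 lags behind O3-C9. In the motion across the saddle point, C1-C5 makes up 38% of the stretching of the two forming and breaking bonds in the imaginary mode, and O3-C9 makes up 62% of the stretching of the two forming and breaking bonds in the imaginary mode. The calculation assigns a synchronicity of 0.56 at the transition state. The blind forecast that the transition state would be central holds: the transition state is central.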